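What do the structures themselves say, before any energy enters? The step as drawn is `CC[C:6](/[CH:9]=[N:3]/c1ccc(Br)cc1)=[N+:2]=[N-:7]>>CC[c:6]1[cH:9][n:3](-c2ccc(Br)cc2)[n:7][n:2]1`. On the left, C6 is the diazo carbon: it carries an ethyl group and is joined to N2, the inner nitrogen with the formal positive charge, which in turn is joined to N7, the end nitrogen with the formal negative charge. Next to C6 stands C9, which bears one hydrogen and is double-bonded to N3, and N3 carries a para-bromophenyl group. The step drawn here, read from left to right, is a ring closure of an alpha-diazoimine to a 1,2,3-triazole. N3-N7 is the bond that has to form. The product ring has five atoms: C6, C9, N3, N7 and N2. In that ring, C9-C6 gains double-bond character and N3-C9 and C6-N2 drop to single bonds, while the ethyl group stays on C6 and the para-bromophenyl group stays on N3.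

What has to be known before a barrier means anything? Its level, and the structures it was taken on. The saddle point and the minima on both sides were optimised at B3LYP-D3(BJ)/def2-SVP, and each other level here is a single point on those geometries. How high, then, is the barrier to closing N3-N7, and what separates the two ends of the path in energy? Energies are given in electronic energy at B3LYP-D3(BJ)/def2-SVP in the gas phase and a barrier is counted from the minimum at the reactant end of the path, unless something else is named. The calculation puts the step at a barrier of 7.0 kcal/mol in electronic energy above the minimum at the reactant end of the path at B3LYP-D3(BJ)/def2-SVP in the gas phase. The same path has a -19.9 kcal/mol reaction energy in electronic energy between the minima at the two ends of the path at B3LYP-D3(BJ)/def2-SVP in the gas phase.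

How much of this belongs to the level? A single point at B3LYP/6-31G(d) is the next test. On those structures it yields a barrier of 7.3 kcal/mol in electronic energy above the minimum at the reactant end of the path at B3LYP/6-31G(d)//B3LYP-D3(BJ)/def2-SVP in the gas phase. For the two ends of the path it yields a -19.1 kcal/mol reaction energy in electronic energy between the minima at the two ends of the path at B3LYP/6-31G(d)//B3LYP-D3(BJ)/def2-SVP in the gas phase. Set against the geometry's own level, from B3LYP-D3(BJ)/def2-SVP to B3LYP/6-31G(d)//B3LYP-D3(BJ)/def2-SVP the barrier, counted from the minimum at the reactant end of the path, moves by 0.3 kcal/mol: the two values count as about the same; both barriers are in electronic energy in the gas phase.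

Does a level with another name give the same barrier? The single point at PBE0-D3(BJ)/def2-TZVP is the one left to check. Here the step stands at a barrier of 8.3 kcal/mol in electronic energy above the minimum at the reactant end of the path at PBE0-D3(BJ)/def2-TZVP//B3LYP-D3(BJ)/def2-SVP in the gas phase. Between the ends of the path lies a -24.4 kcal/mol reaction energy in electronic energy between the minima at the two ends of the path at PBE0-D3(BJ)/def2-TZVP//B3LYP-D3(BJ)/def2-SVP in the gas phase. Against the geometry's own level once again, from B3LYP-D3(BJ)/def2-SVP to PBE0-D3(BJ)/def2-TZVP//B3LYP-D3(BJ)/def2-SVP the barrier, counted from the minimum at the reactant end of the path, rises by 1.3 kcal/mol; both barriers are in electronic energy in the gas phase.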